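Two bonds have to be made in `COC(=O)[C:7]#[N+:9][S-:8].CS(=O)(=O)/[N:5]=[CH:2]/C>>COC(=O)[C:7]1=[N:9][S:8][N:5](S(C)(=O)=O)[C@@H:2]1C`: C7-C2 and S8-N5. C2-N5 drops to a single bond. C7-N9, drawn triple on the left, stands double on the right. The product carries a five-membered ring. In that ring C7 holds the ester group, C2 a methyl group and N5 the methanesulfonyl group. The step drawn here, read from left to right, is a 1,3-dipolar cycloaddition of a nitrile sulfide to an imine. This way round is one of two ways in which these two partners could add; calculation alone does not settle which way such partners take in an experiment.

Before anyone quotes a barrier for this step, what exactly is being quoted? Does one saddle point have one height, or several? Which kind of energy is meant, and counted from which zero?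

A height needs a convention before it means anything: what follows is electronic energy at ωB97M-V/def2-TZVP on geometries from B3LYP-D3(BJ)/def2-SVP in the gas phase, with each barrier counted from the separated molecules, wherever nothing else is named. On that convention the step has a barrier of 10.0 kcal/mol at ωB97M-V/def2-TZVP//B3LYP-D3(BJ)/def2-SVP in the gas phase, in electronic energy, above the separated molecules. Do zero-point vibrations alter that figure? With them the calculation arrives at a barrier of 10.8 kcal/mol at ωB97M-V/def2-TZVP//B3LYP-D3(BJ)/def2-SVP in the gas phase, in electronic energy with zero-point energy, above the separated molecules. And enthalpy? Here the saddle point carries a barrier of 10.3 kcal/mol at ωB97M-V/def2-TZVP//B3LYP-D3(BJ)/def2-SVP in the gas phase, in enthalpy, above the separated molecules.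

Free energy is a different quantity again, and it needs two further choices: how the low modes are treated, and which standard state applies. The harmonic treatment brings a barrier of 24.0 kcal/mol at ωB97M-V/def2-TZVP//B3LYP-D3(BJ)/def2-SVP in the gas phase, in free energy (harmonic, 1 atm), above the separated molecules. The treatment of the low modes brings a barrier of 24.9 kcal/mol at ωB97M-V/def2-TZVP//B3LYP-D3(BJ)/def2-SVP in the gas phase, in free energy (low modes after Grimme, 1 atm), above the separated molecules. The standard state of a free energy for dissolved species is the reference concentration at which each species is taken to be present. On that reference the harmonic treatment yields a barrier of 22.1 kcal/mol at ωB97M-V/def2-TZVP//B3LYP-D3(BJ)/def2-SVP in the gas phase, in free energy (harmonic, 1 M), above the separated molecules. The low-mode treatment there yields a barrier of 23.1 kcal/mol at ωB97M-V/def2-TZVP//B3LYP-D3(BJ)/def2-SVP in the gas phase, in free energy (low modes after Grimme, 1 M), above the separated molecules.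

Every one of these heights starts from the separated molecules. Is there another place to start? The two partners also meet as a complex, a minimum at the reactant end of the path. Counted from there, the step shows a barrier of 20.7 kcal/mol at ωB97M-V/def2-TZVP//B3LYP-D3(BJ)/def2-SVP in the gas phase, in electronic energy, above the complex of the two partners. For free energy on the reference just named, the calculation brings a barrier of 22.1 kcal/mol at ωB97M-V/def2-TZVP//B3LYP-D3(BJ)/def2-SVP in the gas phase, in free energy (harmonic, 1 M), above the complex of the two partners. How far apart do the two zeros lie? Counted from the complex of the two partners the barrier in electronic energy at B3LYP-D3(BJ)/def2-SVP in the gas phase is 15.1 kcal/mol higher than counted from the separated molecules. Keep basis-set superposition in mind: with a double-zeta basis, partners that sit close use each other's basis functions, so the complex and the saddle point both come out a few kcal/mol too low relative to the separated molecules.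

Where does the step lead? The path ends with a reaction energy of -30.2 kcal/mol at ωB97M-V/def2-TZVP//B3LYP-D3(BJ)/def2-SVP in the gas phase, in electronic energy, between the minima at the two ends of the path. The same two minima show a reaction energy of -18.1 kcal/mol at B3LYP-D3(BJ)/def2-SVP in the gas phase, in electronic energy, between the minima at the two ends of the path.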